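Good morning, everyone. The forecaster's first thought came from this drawing alone: `C=C/[CH:7]=[CH:6]\[CH:5]=[CH:4]/[CH2:3]c1ccc(Br)cc1>>C=C[CH2:7]/[CH:6]=[CH:5]\[CH:4]=[CH:3]\c1ccc(Br)cc1`. It reasoned that the two cis double bonds, one between C4 and C5 and one between C6 and C7, would bring C3 and C7 within reach of each other, with the hydrogen passing between them.

The step drawn here, read from left to right, is a [1,5]-sigmatropic hydrogen shift.

What can you read straight off the drawing? C3 carries H3 and the bromophenyl ring. C7 sits next to the vinyl group at the end of the chain. Which bonds change? H3-C3 breaks and the new bond H3-C7 forms. C3-C4 rises to a double bond, C5-C6 rises to a double bond, C4-C5 drops to a single bond, and C6-C7 drops to a single bond. In the reactant the ring hangs on a carbon with no double bond of its own, and in the product that carbon is part of a double bond.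

Now think along with the forecaster. What would the groups do to the climb? The forecaster reasoned that stretching H3 away from the benzylic C3 would be helped by delocalization of radical-like character into the ring. It thought the bromine would change little. It expected the vinyl group beside C7 to stabilize the delocalized transition structure too. The forecaster argued that the product would gain conjugation between the ring and the diene, and it concluded that the step should be somewhat downhill. All of this should shave the barrier.

And the shape of the saddle point? A somewhat downhill step should place it slightly before the midpoint. The forecaster judged that the two partial bonds would stay close in length, and it concluded that the transition state would be central. It expected H3-C3 to be a bit shorter than H3-C7 there.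

Now open the calculation, and start with the bond that breaks. What does H3 start from? The reactant has an H3-C3 distance of 1.10 Å at the reactant end of the path. The saddle point has an H3-C3 distance of 1.42 Å at the transition state. The forecast of 1.40 Å for H3-C3 was 0.02 Å too short, which counts as a hit.

Turn to the other side of the hydrogen. The optimised saddle point has an H3-C7 distance of 1.48 Å. The forecast of 1.46 Å for H3-C7 was 0.02 Å too short, which counts as a hit. Where does the new bond end up? The product has an H3-C7 distance of 1.11 Å at the product end of the path. Put the two partial bonds side by side for a moment. H3-C7 at the transition state, 1.48 Å, is longer than H3-C3, 1.42 Å.

How does the hydrogen travel? The path has a single stage, and along the path H3-C3 and H3-C7 change together.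

To see how far the bonds have come, you need one convention: charges are IAO charges and bond orders are Wiberg bond orders in the IAO basis, at B3LYP-D3(BJ)/def2-SVP. Around the hydrogen the calculation has H3-C3 with a bond order of 0.47 at the transition state and H3-C7 with a bond order of 0.41. In the carbon chain you find C3-C4 with a bond order of 1.34 and C5-C6 with a bond order of 1.49. Beside them stand C4-C5 with a bond order of 1.43 and C6-C7 with a bond order of 1.31.

What about the charges on the atoms involved? The moving atom has a charge of 0.15 e on H3 at the reactant end of the path and a charge of 0.14 e on H3 at the transition state. The carbon it leaves has a charge of -0.24 e on C3 at the reactant end of the path and a charge of -0.20 e on C3 at the transition state. The carbon it reaches has a charge of -0.14 e on C7 at the reactant end of the path and a charge of -0.21 e on C7 at the transition state.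

Now put the progress into figures. H3-C3 has made 50% of its change in bond order, and H3-C7 has made 45% of its change in bond order. On average the two forming and breaking bonds stand at 47% of their change in bond order. The blind forecast that the transition state would be central holds: the transition state is central.

That leaves the energy. Here is the convention for it: the level is ωB97M-V/def2-TZVP//B3LYP-D3(BJ)/def2-SVP in the gas phase and the energies are given in electronic energy, unless something else is named; a barrier is counted from the reactant at its lowest located minimum. The step as a whole comes with a 0.6 kcal/mol reaction energy in electronic energy between the separate, relaxed molecules of the two sides at ωB97M-V/def2-TZVP//B3LYP-D3(BJ)/def2-SVP in the gas phase. And how high is the climb? The calculation has a barrier of 39.0 kcal/mol in electronic energy above the reactant at its lowest located minimum at ωB97M-V/def2-TZVP//B3LYP-D3(BJ)/def2-SVP in the gas phase. The blind forecast of 29.0 kcal/mol for the barrier in electronic energy above the reactant at its lowest located minimum at ωB97M-V/def2-TZVP//B3LYP-D3(BJ)/def2-SVP in the gas phase was 10.0 kcal/mol too low.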